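In the step `CCO[C@@H:2](C)[C:9](=O)[CH:3]=[N+:1]=[N-:4]>>CCO[C@@H:2](C)[CH:3]=[C:9]=O.[N:1]#[N:4]`, the carbon C2 carries an ethoxy group, a methyl group and one hydrogen, and it is bonded to the carbonyl carbon C9. C9 stands between C2 and C3, and C3 bears one hydrogen and the diazo unit, in which N1 has the formal positive charge and N4 the formal negative charge. As drawn, from left to right, this step is a Wolff rearrangement. The left side is one molecule, the diazo ketone `CCO[C@@H:2](C)[C:9](=O)[CH:3]=[N+:1]=[N-:4]`, with C2 drawn as a stereocentre. The right side is two molecules: the ketene `CCO[C@@H:2](C)[CH:3]=[C:9]=O` and dinitrogen `[N:1]#[N:4]`. On the product side C2-C3 is the new bond, which joins C2 directly to C3. C2-C9 breaks, and C9 keeps its oxygen and its bond to C3. C3-N1 breaks as well, and N1 and N4 leave as a separate molecule. C9-C3 rises to a double bond, and C9 then carries two double bonds, one to C3 and one to oxygen. N1-N4, drawn as a double bond in the diazo unit, is a triple bond in dinitrogen. Each molecule on the right side is drawn as neutral throughout. All energies are electronic energies in the gas phase; one set of geometries, optimised at B3LYP-D3(BJ)/def2-SVP, serves both levels; reaction energies are differences between the separate, relaxed molecules of the two sides. This step's reaction energy reads -21.8 kcal/mol at B3LYP-D3(BJ)/def2-SVP and -33.6 kcal/mol at ωB97M-V/def2-TZVP: the reaction energy shifts by -11.8 kcal/mol. In this class, with 110 steps counted, the same change of level shifts the reaction energy by -11.2 kcal/mol in the median, by -12.1 kcal/mol to -10.9 kcal/mol in eight of ten; among those counted, this step lies inside that span. For a further step of this class, its reaction energy at B3LYP-D3(BJ)/def2-SVP less 11.2 kcal/mol stands for the one at ωB97M-V/def2-TZVP, usually to within 0.9 kcal/mol, as far as that span reaches from the median; such a margin covers the move from one level to the other and says nothing of the error left at the second. Applied to this step, the rule turns -21.8 kcal/mol into -33.0 kcal/mol (less 11.2 kcal/mol); at ωB97M-V/def2-TZVP the calculation gives -33.6 kcal/mol, a gap of 0.6 kcal/mol, inside the margin.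

How often such an estimate holds was counted on some computed cases of the class; for further cases it may hold less often.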